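The ring of atoms in which the bonds change can be read straight off the labels of `C=CC[N:6]=[N+:1]=[N-:3].C/[CH:2]=[CH:4]/C=O>>C=CC[N:6]1[N:1]=[N:3][C@H:4](C=O)[C@H:2]1C`: at the saddle point it holds five atoms, N6, N1, N3, C4 and C2. As drawn, from left to right, this step is a 1,3-dipolar cycloaddition of an azide to an alkene.

I start with what goes in, as I would for any reaction I plan to set up. One partner is allyl azide, `C=CC[N:6]=[N+:1]=[N-:3]`, a chain of three nitrogens, N6, N1 and N3, attached to an allyl group through N6. A methylene group stands between N6 and the double bond of that allyl group. As drawn, N1 carries the formal plus charge and N3 the formal minus charge. N3 is the open end of the chain and bears no other group.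

The other partner is crotonaldehyde, `C/[CH:2]=[CH:4]/C=O`, with its carbon-carbon double bond between C2 and C4, drawn trans. C2 bears a methyl group and one hydrogen. C4 bears an aldehyde group and one hydrogen, so the carbonyl carbon of the aldehyde is bonded directly to a reacting atom.

Now the bonds, reading across the arrow. Two bonds form. N6-C2 is a new bond, and it joins the nitrogen that carries the allyl group to the carbon that carries the methyl group. N3-C4 is a new bond too, and it joins the open end of the nitrogen chain to the carbon that carries the aldehyde group. N6-N1 drops to a single bond. C2-C4 drops to a single bond as well. N1-N3 is drawn as a double bond on both sides of the arrow.

The product is `C=CC[N:6]1[N:1]=[N:3][C@H:4](C=O)[C@H:2]1C`, a five-membered ring of three nitrogens and two carbons. Going round it, the atoms run N6, N1, N3, C4, C2 and back to N6. N6 now has three single bonds, to the methylene carbon of the allyl group, to N1 and to C2. C2 keeps its methyl group and C4 keeps its aldehyde group, and each of these ring carbons keeps one hydrogen and is drawn with defined stereochemistry. The product is drawn with formal charges on none of its atoms. The aldehyde group and the double bond of the allyl group pass into the product as drawn.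

How far a bond has come means the share that it has made of its change in Wiberg bond order between the path's two ends; energies are electronic, at B3LYP-D3(BJ)/def2-SVP, in the gas phase, counted from the complex of the two partners. The barrier comes to 14.9 kcal/mol, the reaction energy to -18.4 kcal/mol. The saddle point in numbers: N6-C2 2.01 Å (bond order 0.40) and N3-C4 2.30 Å (bond order 0.28). The 434 steps of its class, computed alike, have a median of 35% for how far the two forming bonds have come at the saddle point, and eight of ten lie between 26% and 39%; here it is 35% on the mean: this step lies inside that span. These steps split at their median reaction energy, -21.0 kcal/mol: the more downhill half has its saddle points at a median of 34%, the other half at 37%: in this class the bonds have come less far at the saddle points of the more downhill steps; this step is of the less downhill half. The 87 classes computed alike, cut in three by their median reaction energies: in the most downhill third (-107.9 kcal/mol to -31.5 kcal/mol) the classes' saddle points lie at a median of 27%, in the middle third at 39%, in the third at the uphill end (-9.5 kcal/mol to +39.7 kcal/mol) at 51%; this step's class, at -21.0 kcal/mol, is of the middle third; for related steps textbooks know this direction, the more downhill the earlier the saddle point, as the Hammond postulate. In this step's class the bonds have come within 9 points of the class's median in eight of ten or more of the steps: so much to allow for on a next step of the class; less far the more downhill that next step is.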